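`C[C:2](O)=[O:4].[H]/N=[CH:1]/[NH2:6]`

Look at what sits around the reacting atoms. C2 carries a methyl group and a hydroxyl group and is double-bonded to O4: this is the acid group of acetic acid. C1 carries one hydrogen and stands between two nitrogens, an imine nitrogen joined by a double bond and the amino nitrogen N6 joined by a single bond: this molecule is formamidine. Here is the reaction as drawn: `C[C:2](O)=[O:4].[H]/N=[CH:1]/[NH2:6]>>[H]/N=[CH:1]/[O:4][C:2](C)(O)[NH2:6]`. What is called its class here: steps of two public data sets, computed anew, whose bonds form, break and change in order between the same elements and in the same pattern as this one's.

What has to change? Compare the two sides. N6 stands on C1 in the reactant and on C2 in the product, so C2-N6 forms and N6-C1 breaks. O4 stands on C2 alone in the reactant and between C2 and C1 in the product, so O4-C1 forms, and C2-O4 drops to a single bond. That makes two bonds that form and one that breaks, all in the same step.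

Which atoms take part? You can name them: C1, N6, C2 and O4. At the saddle point these reacting atoms form a ring of four atoms. The methyl group and the hydroxyl group stay on C2, and the hydrogen and the imine nitrogen stay on C1. Does any hydrogen move? None does: N6 keeps both of its hydrogens, and the hydroxyl group and the imine nitrogen keep theirs.

And the product? Two molecules have become one. C2 now bears four single bonds, to the methyl group, the hydroxyl group, N6 and O4, and C1 bears O4 where it bore N6.

Gas phase, electronic energies, barriers from the separated molecules; the geometries come from B3LYP-D3(BJ)/def2-SVP. At M06-2X/def2-TZVP this step's barrier is 50.6 kcal/mol, at ωB97M-V/def2-TZVP 50.7 kcal/mol: a move by +0.1 kcal/mol. That move has a median of -1.0 kcal/mol in its class (121 steps computed alike) and runs from -2.4 kcal/mol to -0.1 kcal/mol in eight of ten: this step lies over the upper end of that span. What to allow for on a next step of this class computed alike: 1.4 kcal/mol around the barrier at M06-2X/def2-TZVP with the class's median added, as in eight of ten or more of these steps. For this step the sum is 49.6 kcal/mol and the barrier at ωB97M-V/def2-TZVP 50.7 kcal/mol: 1.1 kcal/mol apart, within the allowance; that allowance is the span's longer side: a step can lie beyond the nearer end of the span and within the allowance; taken as it is, the barrier at M06-2X/def2-TZVP misses that at ωB97M-V/def2-TZVP by 0.1 kcal/mol; this step is itself among the 121 steps counted.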